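`O=[CH:7][NH:3][CH3:4]`

The single change between the two structures is the group on C4: a hydrogen in `[CH3:4][NH:3][CH:7]=O`, a cyano group in `N#C[CH2:4][NH:3][CH:7]=O`. Everything else in the formamide skeleton is the same. C4 is itself a reacting atom. In both members H4 leaves C4 and moves to the neighbouring N3, as written for the parent in `O=[CH:7][NH:3][CH3:4]>>O=[CH:7][NH2+:3][CH2-:4]`. The bond C4-H4 breaks and the bond N3-H4 forms, and the three atoms C4, N3 and H4 make up the three-membered ring of the transition state. As drawn, the product carries a formal negative charge on C4 and a formal positive charge on N3, so the varied group is attached directly to the carbon that ends up as the carbanion centre.

Three questions are open. How high is the barrier in each member? How far has each of the two bonds come at the saddle point? Where does the step end in energy?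

For the energies a convention is needed: energies are given in electronic energy at ωB97M-V/def2-TZVP//B3LYP-D3(BJ)/def2-SVP in the gas phase, unless something else is named, and a barrier is counted from the minimum at the reactant end of the path. At this level of theory, going from the hydrogen member to the cyano member lowers the barrier by 8.4 kcal/mol, from 97.9 kcal/mol to 89.5 kcal/mol.

The transition states are described through bond orders, and bond orders are Wiberg bond orders in the IAO basis, at B3LYP-D3(BJ)/def2-SVP. The substituent stands on C4. The bond to ask about at the outset is the one from this carbon to the migrating hydrogen. According to the calculation, C4-H4 stands at 79% of its change in bond order at the transition state of the hydrogen member, and C4-H4 stands at 76% of its change in bond order at the transition state of the cyano member. The partner bond at nitrogen is one atom removed from the substituent. How far has it come in each case? At this level, the share of its change in bond order that N3-H4 has made at the transition state of the hydrogen member, 77%, is larger than that at the transition state of the cyano member, 71%. For the remaining descriptors of the saddle point the calculation finds that the two members are about the same in the mean share of their change in bond order that the two forming and breaking bonds have made, the share of its change in bond order that C4-H4 has made and the synchronicity, all at the transition state. As to its place along the path, the calculation gives that the transition state is late in both members.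

The end of the step is the charge-separated species, `[CH2-][NH2+]C=O` for the parent and `N#C[CH-][NH2+]C=O` for the substituted case. The calculation gives that the reaction energy in electronic energy between the minima at the two ends of the path at ωB97M-V/def2-TZVP//B3LYP-D3(BJ)/def2-SVP in the gas phase for the cyano member, 61.7 kcal/mol, is lower than that for the hydrogen member, 78.8 kcal/mol.

What comes with the lower barrier in this pair, at the transition state and at the end of the path?

In this pair the lower barrier at ωB97M-V/def2-TZVP goes with the smaller share of its change in bond order that N3-H4 has made at the transition state.

In this pair the lower barrier goes with the lower reaction energy between the minima at the two ends of the path.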